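`[H]/N=[C:3](\[CH:5]=[N:9]\O)[CH3:6]`

Four atoms make the ring in which the bonds change at the saddle point, C3, C6, C5 and N9, and the step as drawn is `[H]/N=[C:3](\[CH:5]=[N:9]\O)[CH3:6]>>[H]/N=[C:3]1\[N:9](O)[CH:5]1[CH3:6]`. The steps classed with this one are steps that start from one molecule, taken from a public data set and computed anew; they share one pattern of bonds with it: a carbon-carbon bond forms, a carbon-nitrogen bond forms, a carbon-carbon bond breaks and a carbon-nitrogen double bond becomes a single bond. Membership goes by the changing bonds and by which of them share an atom, not by what else the molecule bears; the largest member has 10 non-hydrogen atoms.

Reading the reactant: it's an open-chain molecule with C3 and C5 bonded to each other. C3 carries the methyl carbon C6 and a double bond to a nitrogen bearing one hydrogen, so that end is an imine. C5 carries one hydrogen and a double bond to N9, and N9 bears a hydroxyl group, so the other end is an oxime. Neither side has a formal charge as drawn.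

Now the bonds. The methyl carbon changes partner: C6-C3 breaks and C6-C5 forms. C3-N9 forms as well, and C5-N9 drops to a single bond.

What's new in the product is a three-membered ring of C3, N9 and C5. C3 bears N9, C5 and the double bond to its nitrogen. C5 bears N9, C3, its hydrogen and the methyl carbon C6. N9 bears C3, C5 and its hydroxyl group.

The two barriers told here count from the minimum at the reactant end of the path; in this class one molecule passes through the saddle point; all at B3LYP-D3(BJ)/def2-SVP in the gas phase, the geometries and harmonic frequencies too. The energy that vibrations keep at absolute zero, the zero-point energy, differs between starting point and saddle point: that difference is added to the electronic barrier. With zero-point energy the barrier of this step reads 91.9 kcal/mol, in electronic energy 95.7 kcal/mol: they differ by the correction, -3.8 kcal/mol. The class is counted over 99 steps: their median correction is -2.4 kcal/mol, and four in five of them fall between -3.3 kcal/mol and -1.5 kcal/mol; the step told here lies under that range. A margin of 0.9 kcal/mol around the electronic barrier less 2.4 kcal/mol took in at least four in five of these steps: keep it for a further step. On this step the rule predicts 93.3 kcal/mol, the calculation finds 91.9 kcal/mol, 1.4 kcal/mol away, outside the margin.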